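How high is the barrier of the step drawn here, and how does that figure depend on the kind of energy quoted? In `C[C@@H:3]1[C:7](=O)[CH:2]=[C:5]1C1CCC1>>C/[CH:3]=[C:5](/C1CCC1)[CH:2]=[C:7]=O`, C3 carries a methyl group and a hydrogen and stands next to the carbonyl carbon C7, C5 carries a cyclobutyl group, and C2 carries a hydrogen. The reactant has a four-membered ring. The C7-C3 bond breaks, C5-C3 rises to a double bond, C2-C5 drops to a single bond and C7-C2 rises to a double bond. As drawn, from left to right, this step is an electrocyclic ring opening of a cyclobutenone to a vinylketene.

From the structures one would expect the opening of the four-membered ring to release energy. The forecaster reasoned that the new double bond would gain conjugation with the ketene. Against that, the ketene should be a less stabilized group than the ring carbonyl. The forecaster reasoned that the methyl group on C3 would rotate inward, and that this would add to the barrier of a plain cyclobutenone opening. It expected that methyl group to burden the product slightly, and it concluded that the open form would lie mildly above the ring form.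

Barriers are counted from the reactant at its lowest located minimum; unless something else is named they are given in electronic energy, in the gas phase, at ωB97M-V/def2-TZVP//B3LYP-D3(BJ)/def2-SVP. The calculation gives a 32.5 kcal/mol barrier in electronic energy above the reactant at its lowest located minimum at ωB97M-V/def2-TZVP//B3LYP-D3(BJ)/def2-SVP in the gas phase. On the height of the saddle point, the blind forecast of 31.0 kcal/mol for the barrier in electronic energy above the reactant at its lowest located minimum at ωB97M-V/def2-TZVP//B3LYP-D3(BJ)/def2-SVP in the gas phase came out 1.5 kcal/mol too low, which counts as a hit.

Zero-point energy is the vibrational energy that a molecule keeps even at absolute zero. The next kind of energy brings a 30.8 kcal/mol barrier in electronic energy with zero-point energy above the reactant at its lowest located minimum at ωB97M-V/def2-TZVP//B3LYP-D3(BJ)/def2-SVP in the gas phase. Enthalpy comes next, with a 30.8 kcal/mol barrier in enthalpy above the reactant at its lowest located minimum at ωB97M-V/def2-TZVP//B3LYP-D3(BJ)/def2-SVP in the gas phase. The harmonic treatment then yields a 30.4 kcal/mol barrier in free energy (harmonic, 1 atm) above the reactant at its lowest located minimum at ωB97M-V/def2-TZVP//B3LYP-D3(BJ)/def2-SVP in the gas phase. Treating the low modes after Grimme yields a 30.6 kcal/mol barrier in free energy (low modes after Grimme, 1 atm) above the reactant at its lowest located minimum at ωB97M-V/def2-TZVP//B3LYP-D3(BJ)/def2-SVP in the gas phase. Turning to the molar standard state, the harmonic treatment stands at a 30.4 kcal/mol barrier in free energy (harmonic, 1 M) above the reactant at its lowest located minimum at ωB97M-V/def2-TZVP//B3LYP-D3(BJ)/def2-SVP in the gas phase. The low modes after Grimme stand at a 30.6 kcal/mol barrier in free energy (low modes after Grimme, 1 M) above the reactant at its lowest located minimum at ωB97M-V/def2-TZVP//B3LYP-D3(BJ)/def2-SVP in the gas phase.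

The path ends with a 1.5 kcal/mol reaction energy in electronic energy between the minima at the two ends of the path at ωB97M-V/def2-TZVP//B3LYP-D3(BJ)/def2-SVP in the gas phase. The geometry calculation itself has a -0.4 kcal/mol reaction energy in electronic energy between the minima at the two ends of the path at B3LYP-D3(BJ)/def2-SVP in the gas phase. The two relaxed molecules show a 1.4 kcal/mol reaction energy in electronic energy between the separate, relaxed molecules of the two sides at ωB97M-V/def2-TZVP//B3LYP-D3(BJ)/def2-SVP in the gas phase. The blind forecast of 4.0 kcal/mol for the reaction energy in electronic energy between the separate, relaxed molecules of the two sides at ωB97M-V/def2-TZVP//B3LYP-D3(BJ)/def2-SVP in the gas phase came out 2.6 kcal/mol too high.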